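`CS(=O)(=O)/[CH:7]=[CH:3]/[CH:9]=[CH2:6].Clc1ccccc1[CH:4]=[O:2]`

The diene `CS(=O)(=O)/[CH:7]=[CH:3]/[CH:9]=[CH2:6]` carries a sulfonyl group on C7, while its other end, C6, is an unsubstituted methylene. The aldehyde partner brings C4 and O2, and the group on C4 is the one change: 2-chlorophenyl in `Clc1ccccc1[CH:4]=[O:2]`, difluoromethyl in `FC(F)[CH:4]=[O:2]`. The first of these reactions is drawn as `CS(=O)(=O)/[CH:7]=[CH:3]/[CH:9]=[CH2:6].Clc1ccccc1[CH:4]=[O:2]>>CS(=O)(=O)[C@H:7]1[CH:3]=[CH:9][CH2:6][C@H:4](c2ccccc2Cl)[O:2]1`. C6-C4 and C7-O2 form, C9-C3 rises to a double bond, and C4-O2, C6-C9 and C3-C7 each drop to a single bond, closing a ring of six atoms. The varied group therefore sits directly on an atom that gains a bond.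

The forecaster reasoned that the barrier would depend on how electrophilic C4 is. It argued that the difluoromethyl group would pull density from the carbonyl and make C4 a good acceptor for C6. It expected the 2-chlorophenyl ring to stabilise the free aldehyde by conjugation, and it reasoned that part of this conjugation would be given up at the transition state. The forecaster concluded that the difluoromethyl member would have the lower barrier, and it guessed a size for the gap.

The setting, unless another is named: electronic energy, ωB97M-V/def2-TZVP//B3LYP-D3(BJ)/def2-SVP, the gas phase, with a barrier measured from the separated molecules. Each member's transition state is the exo one; the endo paths are not compared here. The blind forecast that the difluoromethyl member would have the lower barrier holds: the barrier in electronic energy above the separated molecules at ωB97M-V/def2-TZVP//B3LYP-D3(BJ)/def2-SVP in the gas phase for the 2-chlorophenyl member, 25.9 kcal/mol, is higher than that for the difluoromethyl member, 20.6 kcal/mol. On the size of the difference, the blind forecast of 3.0 kcal/mol for the gap by which the difluoromethyl member would lie below the other, both barriers taken in electronic energy above the separated molecules at ωB97M-V/def2-TZVP//B3LYP-D3(BJ)/def2-SVP in the gas phase, came out 2.3 kcal/mol too small. In the calculation, the barrier in electronic energy above the separated molecules at ωB97M-V/def2-TZVP//B3LYP-D3(BJ)/def2-SVP in the gas phase of the difluoromethyl member lies 5.3 kcal/mol below that of the 2-chlorophenyl member.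

The varied group stands on C4. The question then goes to C6-C4, the new bond at that carbon. C6-C4 at the transition state of the 2-chlorophenyl member, 2.05 Å, is longer than that bond at the transition state of the difluoromethyl member, 2.01 Å. The other new bond is C7-O2, where the carbonyl oxygen closes onto the carbon bearing the sulfonyl group. C7-O2 at the transition state of the difluoromethyl member, 2.09 Å, is longer than that bond at the transition state of the 2-chlorophenyl member, 1.96 Å. The bond orders are of Wiberg's kind, in the IAO basis, at B3LYP-D3(BJ)/def2-SVP. The two forming bonds have made 45% of their change in bond order on average at the transition state of the 2-chlorophenyl member, while the two forming bonds have made 40% of their change in bond order on average at the transition state of the difluoromethyl member. As for how evenly the two bonds change, the synchronicity at the transition state of the difluoromethyl member, 0.79, is smaller than that at the transition state of the 2-chlorophenyl member, 0.91. Along the path, the transition state of the 2-chlorophenyl member is central, and the transition state of the difluoromethyl member is early. For the finished ring, the reaction energy in electronic energy between the separate, relaxed molecules of the two sides at ωB97M-V/def2-TZVP//B3LYP-D3(BJ)/def2-SVP in the gas phase for the difluoromethyl member, -36.0 kcal/mol, is lower than that for the 2-chlorophenyl member, -28.7 kcal/mol. The barrier in electronic energy above the separated molecules at B3LYP-D3(BJ)/def2-SVP in the gas phase for the 2-chlorophenyl member, 19.2 kcal/mol, is higher than that for the difluoromethyl member, 12.6 kcal/mol.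

How does the C7-O2 distance at the transition state go with the barrier in this pair?

In this pair the lower barrier in electronic energy above the separated molecules at ωB97M-V/def2-TZVP//B3LYP-D3(BJ)/def2-SVP in the gas phase goes with the longer C7-O2 distance at the transition state.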